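`O=[N+]([O-])c1cccc(-[c:11]2[n:6][n:8][cH:7][n:3][n:1]2)c1.CO[C:2]#[CH:4]>>CO[C:2]1=[CH:4][C@@:11]2(c3cccc([N+](=O)[O-])c3)[N:6]=[N:8][C@@H:7]1[N:3]=[N:1]2`

`O=[N+]([O-])c1cccc(-[c:11]2[n:6][n:8][cH:7][n:3][n:1]2)c1.C[C:2]#[CH:4]>>C[C:2]1=[CH:4][C@:11]2(c3cccc([N+](=O)[O-])c3)[N:6]=[N:8][C@H:7]1[N:3]=[N:1]2`

As drawn, from left to right, either reaction is a Diels-Alder reaction of an azine with an alkyne.

The methoxy member and the methyl member start from the same azine, a tetrazine: a six-membered ring of four nitrogens and two carbons, C11 and C7. C7 carries a hydrogen. C11 carries a phenyl ring, and that phenyl ring has a nitro group meta to the bond that joins it to C11. The partner in each case is a terminal alkyne, C2 triple-bonded to C4, with a hydrogen on C4. Two bonds form, the same two in both members: C11-C4 and C7-C2. So the hydrogen-bearing alkyne carbon ends up on the aryl-bearing ring carbon, and the other alkyne carbon on the ring carbon with the hydrogen. No bond breaks as drawn. C4-C2 goes from a triple bond to a double bond. In the ring, N1-N3 and N6-N8 rise to double bonds, while C11-N1, C11-N6, N3-C7 and N8-C7 drop to single bonds. The one change between the members is the group on C2: a methoxy group, attached through its oxygen, in the methoxy member, and a methyl group in the methyl member. C2 is itself a reacting atom, one that gains a bond. Each product is a bridged bicycle: C11 and C7 are the bridgeheads, linked by three two-atom bridges, C4-C2, N6-N8 and N1-N3. All four nitrogens stay in the product.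

Either member's barrier starts from the separated molecules; every barrier below is an electronic energy at B3LYP-D3(BJ)/def2-SVP; at 1.0 kcal/mol or less a gap counts as too close to call; one set of geometries, from the gas phase, serves both media.

In the gas phase the calculation gives 12.5 kcal/mol for the methoxy member and 14.1 kcal/mol for the methyl member; between the two lies a gap of 1.6 kcal/mol, the methoxy member being the lower.

The methoxy member comes to a barrier of 13.7 kcal/mol in a conductor-like polarizable continuum model of acetonitrile, the methyl member to one of 14.3 kcal/mol, a gap of 0.6 kcal/mol: too close to call.

The methoxy member's barrier moves by +1.2 kcal/mol from the gas phase to the conductor-like model of acetonitrile, the methyl member's by +0.2 kcal/mol: the gap (the methyl member's barrier less the methoxy member's) goes from +1.6 kcal/mol to +0.6 kcal/mol and so moves by 1.0 kcal/mol.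

Across 100 counted pairs of 84 reactions in this class, a gap moves by 0.4 kcal/mol in the median where a barrier moves by 0.3 kcal/mol (sizes alone), and by 0.9 kcal/mol or less in eight pairs of ten; the order that is called in the gas phase, in 46 pairs, stands in the conductor-like model of acetonitrile in 33, is turned round in 1 and is too close to call in 12; the class's count takes in this pair too.

When a further pair of the class is taken up, the gap in the conductor-like model of acetonitrile is usually found within 0.9 kcal/mol of the gap in the gas phase; the barriers themselves move no further in this class: 0.3 kcal/mol in the median against 0.4 kcal/mol; these numbers are on the change of medium alone, not on how true the continuum model is.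

The gap of this pair moves by 1.0 kcal/mol, which lies beyond the 0.9 kcal/mol that covers eight cases of ten; and the order that is called in the gas phase cannot be called in the conductor-like model of acetonitrile.

How often such an estimate holds was counted on some computed cases of the class; for further cases it may hold less often.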